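`COC(=O)[C:4](C#N)=[N+:6]=[N-:9].CC[C:3](C)=[S:1]`

How far along its path has this diazo compound come at the saddle point when it adds to the thiocarbonyl group, and does that go with its class?

Start with the ring of five reacting atoms at the saddle point, C4, N6, N9, C3 and S1, and with the reaction as drawn: `COC(=O)[C:4](C#N)=[N+:6]=[N-:9].CC[C:3](C)=[S:1]>>CC[C@:3]1(C)[N:9]=[N:6][C@@:4](C#N)(C(=O)OC)[S:1]1`.

The step drawn here, read from left to right, is a 1,3-dipolar cycloaddition of a diazo compound to a thiocarbonyl group.

Take the left side one molecule at a time. The diazo compound has its reacting end at C4, a carbon with no hydrogen on it. C4 holds a cyano group, a methyl ester group attached through its carbonyl carbon, and the diazo unit. In that unit C4 is doubly bonded to N6, and N6 is doubly bonded to the terminal atom N9. N6 carries a formal plus charge and N9 a formal minus charge. The second molecule is a thioketone. Its carbon C3 is doubly bonded to S1 and bears a methyl group and an ethyl group, so the methylene end of the ethyl group stands next to C3.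

Now follow the atoms across the arrow. Two bonds form, C4-S1 and N9-C3: the sulfur of the thiocarbonyl group goes to the carbon of the diazo compound, and the carbon of the thiocarbonyl group goes to the terminal nitrogen. C4-N6 drops to a single bond. S1-C3 drops to a single bond. N6-N9 is drawn as a double bond on both sides of the arrow, and the formal charges drawn on N6 and N9 are gone from the right side.

The right side is one molecule with a five-membered ring. Walking round it from C3, one meets N9, N6, C4 and S1, and S1 closes back onto C3. C3 keeps its methyl and ethyl groups, and C4 keeps its cyano and ester groups. Each of these two ring carbons now has four different neighbours and is drawn as a stereocentre. S1 stands between them, bonded to both, and N9 and N6 form the other link between them. Every atom of the two molecules stays in this product.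

Counted from the complex of the two partners, the energies are electronic, at B3LYP-D3(BJ)/def2-SVP in the gas phase; how far a bond has come is measured by the share made of its change in Wiberg bond order from end to end of the path. This step's barrier is 17.1 kcal/mol and its reaction energy -9.7 kcal/mol. At the saddle point C4-S1 measures 2.45 Å (bond order 0.33) and N9-C3 measures 2.08 Å (bond order 0.39). On the mean the two forming bonds have come 37% of their way at the saddle point; the 49 steps of its class computed alike show a median of 31%, eight of ten between 27% and 37%: this step lies at the upper edge of that span, within a point of its end. Of these steps the half with a reaction energy of -23.1 kcal/mol or under has its saddle points at a median of 28%, the other half at 36%: in this class the bonds have come less far at the saddle points of the more downhill steps; this step is of the less downhill half. Beside two other classes computed alike, from the most downhill on, each with its median reaction energy and the median of how far the bonds have come at its saddle points: 59 steps of the kind a 1,3-dipolar cycloaddition of a nitrile oxide to a nitrile: -52.5 kcal/mol, 21%; this step's own class, 49 steps: -23.1 kcal/mol, 31%; 138 steps of the kind a [1,5]-sigmatropic shift of an acyl group around a cyclopentadiene ring: -1.4 kcal/mol, 50%. Within 6 points of the median of this step's class: there lie eight of ten or more of its steps, and so much a next step of the class has to allow for; less far the more downhill that next step is. On the same geometries the more reliable ωB97M-V/def2-TZVP gives this step a reaction energy of -17.2 kcal/mol. At ωB97M-V/def2-TZVP the median reaction energy for this step's class would be about -31 kcal/mol in place of -23.1 kcal/mol.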